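`COc1ccc([C:10]2=[CH:2][C:3](=[O:9])[C:5](=[O:4])[O:8]2)cc1>>COc1ccc([C:10]([CH:2]=[C:3]=[O:9])=[O:8])cc1.[C-:5]#[O+:4]`

`CC(=O)N(C)[C:10]1=[CH:2][C:3](=[O:9])[C:5](=[O:4])[O:8]1>>CC(=O)N(C)[C:10]([CH:2]=[C:3]=[O:9])=[O:8].[C-:5]#[O+:4]`

Taken from left to right as drawn, the one reaction is a loss of carbon monoxide from a furan-2,3-dione to an alpha-oxoketene and so is the other.

Single change between the two: the group on C10. The 4-methoxyphenyl member carries a 4-methoxyphenyl group there, bonded through a ring carbon; the acetyl(methyl)amino member carries an acetyl(methyl)amino group, bonded through its nitrogen. Left-hand side, both members: one molecule, with a five-membered ring of C10, C2, C3, C5 and O8. C10 and C2 share a double bond in that ring, and C3 and C5 are carbonyl carbons, with O9 on C3 and O4 on C5. Right-hand side, both members: two molecules, the open-chain alpha-oxoketene and carbon monoxide, the latter made of C5 and O4. Gone on the right: O8-C5 and C5-C3, the two bonds that hold C5 in the ring. New on the right: O8-C10 rises to a double bond, C3-C2 rises to a double bond, and C2-C10 drops to a single bond. C5-O4 is drawn as a triple bond on the right, with a formal negative charge on C5 and a formal positive charge on O4. The changed group sits directly on C10 on each side, an atom whose bonds change: a ring carbon on the left, a carbonyl carbon on the right, bonded to O8 and C2 in both.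

The structures of reactants and products were optimised once, at B3LYP-D3(BJ)/def2-SVP, and their harmonic frequencies come from that level too; the level B3LYP-D3(BJ)/def2-SVP and the gas phase are common to the four reaction energies; both reaction energies are defined alike: the difference between the separate, relaxed molecules of the two sides, with the left-hand side subtracted; lower means more negative or less positive, and a lower member is named only where the two differ by more than 1.0 kcal/mol; each free energy is that of ideal gases at 1 atm and 298.15 K; two product molecules have more free motion than the one reactant had, and only the free energy counts that gain of entropy. The 4-methoxyphenyl member has a reaction energy of 23.5 kcal/mol in electronic energy, the acetyl(methyl)amino member one of 15.4 kcal/mol: a difference of 8.1 kcal/mol, and the acetyl(methyl)amino member lies lower. Taken in free energy, the reaction energy is 7.4 kcal/mol in the 4-methoxyphenyl member's case and 0.0 kcal/mol in the acetyl(methyl)amino member's; the difference comes to 7.4 kcal/mol, and the lower value belongs to the acetyl(methyl)amino member. The difference, the acetyl(methyl)amino member's reaction energy less the 4-methoxyphenyl member's, is itself a reaction energy: that of a formal exchange, the acetyl(methyl)amino member's reaction run forwards and the 4-methoxyphenyl member's run backwards. The shifts from electronic energy to free energy are -16.1 kcal/mol (the 4-methoxyphenyl member) and -15.4 kcal/mol (the acetyl(methyl)amino member); with its sign, the difference is -8.1 kcal/mol before and -7.4 kcal/mol after the change, 0.7 kcal/mol apart. In this class, where 341 pairs of 235 reactions are counted, signs aside, the median is 15.7 kcal/mol for a reaction energy's shift and 0.3 kcal/mol for a difference's change, and 0.6 kcal/mol bounds the change in eight pairs out of ten; a lower member can be named in electronic energy in 196 pairs: in free energy the same member is lower in 188, the other in none, and the call is too close in 8; that count includes this pair. If a further pair from the class is to be judged, the difference in free energy can be put equal to the one in electronic energy, a rule that is off by 0.6 kcal/mol or less eight times out of ten; of the 196 ranked pairs the ranking survives in 188; one reaction energy alone shifts by 15.7 kcal/mol in the median, at least double the 0.3 kcal/mol of a difference; the counts compare one setting with the other and give no verdict on the harmonic treatment. The rule, applied to this pair, misses by 0.7 kcal/mol, outside the 0.6 kcal/mol allowed; and the acetyl(methyl)amino member keeps the lower reaction energy from electronic energy to free energy.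

How often such an estimate holds was counted on some computed cases of the class; for further cases it may hold less often.

The electronic reaction energies are better taken from ωB97M-V/def2-TZVP, which on the same geometries gives +15.1 kcal/mol for the 4-methoxyphenyl member and +8.3 kcal/mol for the acetyl(methyl)amino member.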